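A: In `CS[C:5](=[S:2])[O:7][c:8]1ccc(C2CC2)cc1>>CS[C:5]([S:2][c:8]1ccc(C2CC2)cc1)=[O:7]`, how high does the path climb for C8 to pass from O7 to S2?

B: Read the drawing with me. Which bonds change?

A: As drawn, from left to right, this step is a 1,3 shift of an aryl group from oxygen to sulfur in O-aryl thiono compounds. C8-S2 forms and C8-O7 breaks, while O7-C5 rises to a double bond and C5-S2 drops to a single bond.

B: What sits on those atoms?

A: C5 carries a methylthio group besides O7 and S2. C8 is a carbon of the benzene ring, and the ring carbon para to it bears a cyclopropyl group.

B: Then the saddle point is the place to look. How long are the two bonds that involve C8 there?

A: The optimised structure has lengths of 2.33 Å for C8-S2 and 1.88 Å for C8-O7 at the transition state. For comparison, the ends of the path give C8-O7 at 1.40 Å at the reactant end of the path and C8-S2 at 1.78 Å at the product end of the path.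

B: How far has each come in bond order?

A: Bond orders are Wiberg bond orders in the IAO basis and charges are IAO charges, at B3LYP-D3(BJ)/def2-SVP. The calculation has a bond order of 0.51 for C8-S2 at the transition state and a bond order of 0.41 for C8-O7. In terms of progress, C8-S2 stands at 50% of its change in bond order, and C8-O7 stands at 56% of its change in bond order. The two forming and breaking bonds have made 53% of their change in bond order on average.

B: Where between reactant and product does that place it?

A: This is a central transition state.

B: And the two bonds at C5, which the drawing shows trading double-bond character?

A: They stand with a bond order of 1.43 for O7-C5 at the transition state and a bond order of 1.33 for C5-S2.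

B: C8 moves between two heteroatoms. What happens to the charge on each of them, and on C8 itself?

A: For the oxygen, the calculation puts O7 with a charge of -0.29 e at the reactant end of the path beside O7 with a charge of -0.38 e at the transition state. For the sulfur, the pair is S2 with a charge of -0.15 e at the reactant end of the path and S2 with a charge of -0.06 e at the transition state. The migrating carbon has C8 with a charge of 0.19 e at the reactant end of the path and C8 with a charge of 0.16 e at the transition state.

B: What motion carries the system over the saddle point?

A: The transition state has a single imaginary frequency of 568i cm-1. Here C8-S2 makes up 26% of the stretching of the two forming and breaking bonds in the imaginary mode, and C8-O7 makes up 74% of the stretching of the two forming and breaking bonds in the imaginary mode.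

B: Is there any intermediate on the way, or does the path go straight through?

A: The path runs in one stage.

B: Back to the opening question, then. How high is it?

A: What follows is electronic energy at ωB97M-V/def2-TZVP on geometries from B3LYP-D3(BJ)/def2-SVP in the gas phase, with each barrier counted from the minimum at the reactant end of the path, wherever nothing else is named. The step has to pass a barrier that comes to 42.7 kcal/mol above the minimum at the reactant end of the path, in electronic energy at ωB97M-V/def2-TZVP//B3LYP-D3(BJ)/def2-SVP in the gas phase.

B: And where does it end?

A: The step closes with a reaction energy that comes to -15.1 kcal/mol between the minima at the two ends of the path, in electronic energy at ωB97M-V/def2-TZVP//B3LYP-D3(BJ)/def2-SVP in the gas phase.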